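Start with the groups on the reacting atoms: `CCCc1cccc(-[c:8]2[n:3][s:5][c:4](=O)[o:9]2)c1>>CCCc1cccc([C:8]#[N+:3][S-:5])c1.O=[C:4]=[O:9]`. C8 carries an aryl group, a benzene ring with a propyl chain meta to the point of attachment, and C4 carries a carbonyl oxygen outside the ring. As drawn, from left to right, this step is a loss of carbon dioxide from a 1,3,4-oxathiazol-2-one to a nitrile sulfide.

The reactant is one neutral molecule, and its heterocycle has five ring atoms: two carbons and one each of nitrogen, sulfur and oxygen. The ring runs C8, N3, S5, C4, O9 and back to C8. Neither C8 nor C4 bears a hydrogen; each is bonded to three neighbours.

Two separate molecules stand on the product side. One is the nitrile sulfide `CCCc1cccc([C:8]#[N+:3][S-:5])c1`, with the aryl group on an open chain of C8, N3 and S5, a formal positive charge on N3 and a formal negative charge on S5. The other is carbon dioxide `O=[C:4]=[O:9]`, made up of C4 and two oxygens, one of them O9.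

C8-O9 breaks and S5-C4 breaks, and these two breaks cut the ring into the two product molecules. No bond joins two atoms that were apart in the reactant. C4-O9 rises to a double bond. C8-N3, drawn as a double bond in the ring, is a triple bond in the product.

All energies are electronic energies in the gas phase; one set of geometries, optimised at B3LYP-D3(BJ)/def2-SVP, serves both levels; a reaction energy is the difference between the separate, relaxed molecules of the two sides. The reaction energy of this step is 9.6 kcal/mol at B3LYP/def2-SVP, 14.6 kcal/mol at B3LYP-D3(BJ)/def2-SVP: the reaction energy shifts by +5.0 kcal/mol. Over 261 counted steps of this class, the median shift is +4.8 kcal/mol, with eight of ten between +4.5 kcal/mol and +5.3 kcal/mol; this step is among those counted and lies inside that span. Given a further step of the class, add 4.8 kcal/mol to its reaction energy at B3LYP/def2-SVP to estimate the one at B3LYP-D3(BJ)/def2-SVP, with a margin of 0.5 kcal/mol (how far the span above reaches from its median); it is the shift's spread that the margin measures: how near either level comes to the true value is another matter. This step by the rule: 9.6 kcal/mol plus 4.8 kcal/mol comes to 14.4 kcal/mol, where B3LYP-D3(BJ)/def2-SVP gives 14.6 kcal/mol, 0.2 kcal/mol away, inside the margin.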